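Student: How far along its path does the saddle point of this step lie, and does that go with the other steps of its class?

Tutor: Let us stand at the reactant end of the path, before any bond has started to change, and take the step as drawn: `[BH3-:5][NH3+:7].C[C:8](C)=[N:3]c1cccc(F)c1>>[BH2:5][NH2:7].C[CH:8](C)[NH:3]c1cccc(F)c1`. As drawn, from left to right, this step is a transfer of two hydrogens from an amine borane to an imine.

On the left stand two molecules. The amine borane `[BH3-:5][NH3+:7]` is a boron joined to a nitrogen, and the drawing puts a formal negative charge on B5 and a formal positive charge on N7. B5 carries three hydrogens, and H5 is one of them. N7 also carries three hydrogens, and H7 is one of them. The remaining two hydrogens on each of these atoms stay in place on the right of the arrow.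

The imine `C[C:8](C)=[N:3]c1cccc(F)c1` has its double bond between C8 and N3. C8 bears two methyl groups and no hydrogen. N3 bears a benzene ring and no hydrogen either. That ring holds a fluorine, with one ring carbon lying between the carbon that bears the fluorine and the carbon joined to N3.

Now follow the labels from left to right. H5 leaves the boron and arrives on the imine carbon: B5-H5 breaks, and the new bond H5-C8 forms. H7 leaves the nitrogen of the amine borane and arrives on the imine nitrogen: H7-N7 breaks, and the new bond H7-N3 forms. Two bonds form and two break, all in the same step. C8-N3 drops to a single bond. B5-N7 is drawn as a single bond on both sides of the arrow, and the formal charges on B5 and N7 are gone on the right.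

On the right stand `[BH2:5][NH2:7]`, with two hydrogens left on B5 and two on N7, and the amine `C[CH:8](C)[NH:3]c1cccc(F)c1`. In that amine, C8 bears the former H5, the two methyl groups and N3, while N3 bears the former H7, the ring and C8.

Your question therefore rests on four bonds: H7-N3, H5-C8, H7-N7 and B5-H5. The path was followed from the saddle point down to both ends, and each of these four bonds has a bond order at either end and one at the saddle point.

Energies are electronic, at B3LYP-D3(BJ)/def2-SVP in the gas phase, counted from the complex of the two partners; how far a bond has come means the share made of its change in Wiberg bond order between the path's two ends. 19.4 kcal/mol is the barrier, -21.2 kcal/mol the reaction energy. The saddle point in numbers: H7-N3 1.30 Å (bond order 0.43), H5-C8 1.55 Å (bond order 0.31), H7-N7 1.28 Å (bond order 0.47) and B5-H5 1.34 Å (bond order 0.62). 39%: so far, on the mean, the four forming and breaking bonds have come at the saddle point; over 53 steps of the class, computed alike, the median is 38%, and the middle eight tenths run from 36% to 41%: this step lies inside that span. These steps split at their median reaction energy, -19.8 kcal/mol: the more downhill half has its saddle points at a median of 39%, the other half at 38%: within a point of each other: in this class the two halves do not part; this step is of the more downhill half. The 116 classes computed alike, cut in three by their median reaction energies: in the most downhill third (-107.7 kcal/mol to -31.9 kcal/mol) the classes' saddle points lie at a median of 27%, in the middle third at 40%, in the third at the uphill end (-6.0 kcal/mol to +37.8 kcal/mol) at 51%; this step's class, at -19.8 kcal/mol, is of the middle third; for related steps textbooks know this direction, the more downhill the earlier the saddle point, as the Hammond postulate. On a next step of this step's class allow for 3 points to either side of the class's median: eight of ten or more of its steps lie within that.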